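`[CH:1]#[N+:4][NH-:9].O=C(C(F)(F)F)[C:7]1=[CH:6]CCC1>>O=C(C(F)(F)F)[C@@:7]12CCC[C@@H:6]1[CH:1]=[N:4][NH:9]2`

`[CH:1]#[N+:4][NH-:9].CC(=O)OC[C:7]1=[CH:6]CCC1>>CC(=O)OC[C@@:7]12CCC[C@@H:6]1[CH:1]=[N:4][NH:9]2`

Each of the two reactions drawn here, read from left to right, is a 1,3-dipolar cycloaddition of a nitrile imine to an alkene.

In both reactions the nitrile imine is the same molecule, the three-atom chain C1, N4, N9: C1 carries one hydrogen and is triply bonded to N4, which bears a formal positive charge, and N9 carries one hydrogen and a formal negative charge. The alkene partner is in both a cyclopentene, whose double bond C6-C7 lies in the five-membered ring; C6 carries a hydrogen and C7 carries the substituent. Two bonds form, C1-C6 and N9-C7, and no bond breaks as drawn. C6-C7 drops to a single bond, and C1-N4 is drawn as a double bond in the product. The one group that differs stands on C7, an atom that gains a bond. In the trifluoroacetyl member it is a carbonyl group, joined to C7 through its carbon and carrying a trifluoromethyl group. In the acetoxymethyl member it is a methylene group joined to C7 and to the oxygen of an acetate ester. Each product is a fused bicycle: a new five-membered ring of C1, N4, N9, C7 and C6 shares C6-C7 with the original carbocycle, and C7 is a quaternary centre bearing its member's group. N9 keeps its hydrogen, and both formal charges are gone.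

A barrier means, for both members, the height above the separated molecules; gaps of 1.0 kcal/mol or less are left uncalled; the energies at both levels rest on the geometries optimised at B3LYP-D3(BJ)/def2-SVP; the numbers compared are electronic energies in the gas phase.

At M06-2X/def2-TZVP the calculation gives 3.4 kcal/mol for the trifluoroacetyl member and 7.0 kcal/mol for the acetoxymethyl member; between the two lies a gap of 3.6 kcal/mol, the trifluoroacetyl member being the lower.

The trifluoroacetyl member's barrier stands at 2.5 kcal/mol and the acetoxymethyl member's at 5.7 kcal/mol at ωB97M-V/def2-TZVP; between the two lies a gap of 3.2 kcal/mol, the trifluoroacetyl member being the lower.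

From M06-2X/def2-TZVP to ωB97M-V/def2-TZVP the trifluoroacetyl member's barrier moves by -0.9 kcal/mol and the acetoxymethyl member's by -1.3 kcal/mol; with its sign, as the acetoxymethyl member's barrier less the trifluoroacetyl member's, the gap reads +3.6 kcal/mol and then +3.2 kcal/mol: a move of 0.4 kcal/mol.

Over 113 counted pairs, made of 141 reactions of this class, a barrier's move has a median size of 1.5 kcal/mol, a gap's move one of 0.2 kcal/mol, and eight of ten gaps move by no more than 0.3 kcal/mol; 80 of the pairs have a gap that is called at M06-2X/def2-TZVP: at ωB97M-V/def2-TZVP the order is kept in 79 of these, turned round in none and too close to call in 1; the class's count takes in this pair too.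

As for a further pair of this class, take the gap at M06-2X/def2-TZVP as the estimate of the gap at ωB97M-V/def2-TZVP, usually to within 0.3 kcal/mol; a single barrier is another matter: its median move, 1.5 kcal/mol, is at least twice the gap's, 0.2 kcal/mol; what is counted is what the change of level does to a pair's gap, not the error of either level.

With 0.4 kcal/mol, the move of this pair's gap lies beyond the allowance of 0.3 kcal/mol; and the order stands: the lower barrier is the trifluoroacetyl member's at M06-2X/def2-TZVP and at ωB97M-V/def2-TZVP.

How often such an estimate holds was counted on some computed cases of the class; for further cases it may hold less often.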